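`O=[C:7]1[CH2:1][C@H:5](c2ccc(Br)cc2)[O:8]1>>O=[C:7]=[O:8].Brc1ccc([CH:5]=[CH2:1])cc1`

`CCC[C@H:5]1[CH2:1][C:7](=O)[O:8]1>>CCC[CH:5]=[CH2:1].O=[C:7]=[O:8]`

The two reactions shown share their class: either one, taken from left to right as drawn, is a loss of carbon dioxide from a beta-lactone ([2+2] cycloreversion to an alkene).

Both reactions begin from the same kind of molecule, a four-membered lactone ring, and both end with two separate molecules, carbon dioxide and an alkene. On the left-hand side of each stands the ring compound alone: its ring runs from the carbonyl carbon C7 to the methylene carbon C1, on to C5, then to the ring oxygen O8 and back to C7. On the right-hand side, C7 and O8 belong to carbon dioxide, while C5 and C1 belong to the alkene. Two ring bonds are gone: C1-C7 breaks and C5-O8 breaks. The right-hand side has two double bonds that the left-hand side lacks: C1-C5 rises to a double bond in the alkene, and O8-C7 rises to a double bond in carbon dioxide. The one change from member to member is the group on C5. In the 4-bromophenyl member that group is a benzene ring with bromine para to C5; in the propyl member it is a straight chain of three carbons. On each side the group sits directly on C5, an atom whose bonds change.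

The structures of reactants and products were optimised once, at B3LYP-D3(BJ)/def2-SVP, and both levels use them; the four reaction energies are electronic energies, computed for the gas phase; reaction energies are ranked with their signs, the more negative being the lower, and not ranked at 1.0 kcal/mol or less apart; for both members the reaction energy is taken between the separate, relaxed molecules of the two sides, right-hand side less left-hand side.

At B3LYP-D3(BJ)/def2-SVP the reaction energy of the 4-bromophenyl member is -11.7 kcal/mol and that of the propyl member -6.9 kcal/mol, so that the 4-bromophenyl member lies 4.8 kcal/mol lower.

The 4-bromophenyl member has a reaction energy of -16.9 kcal/mol at B3LYP-D3(BJ)/def2-TZVP, the propyl member one of -12.1 kcal/mol: the 4-bromophenyl member is lower in reaction energy by 4.8 kcal/mol.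

The difference, the propyl member's reaction energy less the 4-bromophenyl member's, is itself a reaction energy: that of a formal exchange, the propyl member's reaction run forwards and the 4-bromophenyl member's run backwards.

Putting B3LYP-D3(BJ)/def2-TZVP in place of B3LYP-D3(BJ)/def2-SVP shifts the 4-bromophenyl member's reaction energy by -5.2 kcal/mol and the propyl member's by -5.2 kcal/mol: the difference stays at +4.8 kcal/mol, the same to the tenth.

In this class, where 196 pairs of 106 reactions are counted, by size, reaction energies shift by 5.7 kcal/mol in the median and differences change by 0.3 kcal/mol; eight in ten differences change by no more than 0.6 kcal/mol; of 140 pairs with a lower member at B3LYP-D3(BJ)/def2-SVP, that member is still the lower at B3LYP-D3(BJ)/def2-TZVP in 133, the other one in none, and the call is too close in 7; this pair was itself counted.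

Looking ahead to the next pair of this class, the difference at B3LYP-D3(BJ)/def2-SVP serves as the estimate at B3LYP-D3(BJ)/def2-TZVP, to within 0.6 kcal/mol eight times out of ten; in 133 of the 140 ranked pairs the lower member stays the same; one reaction energy alone shifts by 5.7 kcal/mol in the median, at least double the 0.3 kcal/mol of a difference; the accuracy of either level is not what these counts test.

The rule holds exactly here: the difference is the same to the tenth at both settings; and the 4-bromophenyl member keeps the lower reaction energy from B3LYP-D3(BJ)/def2-SVP to B3LYP-D3(BJ)/def2-TZVP.

How often such an estimate holds was counted on some computed cases of the class; for further cases it may hold less often.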